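`O=c1o[cH:6][cH:5][c:4](-c2ccccc2)[cH:7]1.CO[C:1]#[CH:8]`

A methoxy group sits on C1 and a phenyl group on C4 in the reaction as drawn, `O=c1o[cH:6][cH:5][c:4](-c2ccccc2)[cH:7]1.CO[C:1]#[CH:8]>>CO[C:1]1=[CH:8][C@@H:6]2OC(=O)[C@H:7]1[C:4](c1ccccc1)=[CH:5]2`. As drawn, from left to right, this step is a Diels-Alder reaction of a 2-pyrone with an alkyne.

The pyrone is a six-membered ring of five carbons and one oxygen. Going round it from the ring oxygen, the atoms are C6, C5, C4, C7 and the carbonyl carbon, which closes the ring back to the oxygen as a lactone. C6 is bonded to the ring oxygen and bears one hydrogen. C5 bears one hydrogen, C4 bears the phenyl group, and C7 bears one hydrogen and is bonded to the carbonyl carbon. The phenyl group therefore stands on the ring atom next to C7, one of the two atoms that gain a new bond, and the ring oxygen stands next to the other, C6. The partner is methoxyacetylene, a terminal alkyne: C1 bears the methoxy group through its oxygen, and C8 bears one hydrogen.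

Written with localised double bonds, the pyrone has double bonds at C5-C6 and C7-C4, with a single bond at C4-C5 between them. In this step, C7-C1 forms and C6-C8 forms. In the same step, C5-C6 drops to a single bond, C7-C4 drops to a single bond, and C4-C5 rises to a double bond. C1-C8, a triple bond in the alkyne, is a double bond in the product.

The product is a bridged bicyclic lactone. Its new six-membered carbocycle runs through C7, C1, C8, C6, C5 and C4, and the oxygen and carbonyl carbon of the lactone span C6 and C7.

Barriers from the separated molecules, in electronic energy, in the gas phase, on geometries optimised at B3LYP-D3(BJ)/def2-SVP. Between M06-2X/def2-TZVP and ωB97M-V/def2-TZVP this step's barrier moves by -0.8 kcal/mol: from 22.4 kcal/mol to 21.6 kcal/mol. That move has a median of -0.5 kcal/mol in its class (163 steps computed alike) and runs from -1.0 kcal/mol to -0.1 kcal/mol in eight of ten: this step lies inside that span. The class's median move, -0.5 kcal/mol, is small: what counts on a next step of this class computed alike is the allowance: the barrier at M06-2X/def2-TZVP with the median added came within 0.5 kcal/mol of the barrier at ωB97M-V/def2-TZVP in eight of ten or more of these steps. On this step itself 22.4 kcal/mol with the median added gives 21.9 kcal/mol, 0.3 kcal/mol from the 21.6 kcal/mol at ωB97M-V/def2-TZVP: within that allowance; taken as it is, the barrier at M06-2X/def2-TZVP misses that at ωB97M-V/def2-TZVP by 0.8 kcal/mol; this step is one of the 163 steps counted.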